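`C[C@:1](C(F)(F)C(F)(F)F)([CH2:3][CH:7]=[CH2:9])[CH:8]=[CH2:5]>>C/[C:1](C(F)(F)C(F)(F)F)=[CH:8]\[CH2:5][CH2:9][CH:7]=[CH2:3]`

`C[C@@:1](C(=O)C(F)(F)F)([CH2:3][CH:7]=[CH2:9])[CH:8]=[CH2:5]>>C/[C:1](C(=O)C(F)(F)F)=[CH:8]\[CH2:5][CH2:9][CH:7]=[CH2:3]`

Read from left to right, both reactions drawn here are of one class: each is a Cope rearrangement.

One group separates the two structures: the pentafluoroethyl member carries a pentafluoroethyl group on C1, and the trifluoroacetyl member carries a trifluoroacetyl group in that place, bound to C1 through its carbonyl carbon. The rest of the starting molecule is the same in both. C1 is a quaternary carbon that also holds a methyl group, a vinyl group made up of C8 and C5, and an allyl group running from C3 through C7 to C9. Each molecule is an open chain with a terminal double bond at either end.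

In both reactions, a new bond C9-C5 forms between the two chain ends and C3-C1 breaks. C7-C3 and C1-C8 each rise to a double bond, while C9-C7 and C8-C5 each drop to a single bond. The changed group sits directly on a reacting atom: C1 is the atom whose bond to C3 breaks, and it ends up doubly bonded to C8. Each product is again an open chain. C3 is now a terminal methylene doubly bonded to C7, the chain runs on through C9 and C5 to C8, and C1 still holds the methyl group and the changed group.

A barrier means, for both members, the height above the reactant at its lowest located minimum; the numbers compared are barriers at B3LYP-D3(BJ)/def2-SVP in the gas phase; no lower barrier is named where the two lie within 1.0 kcal/mol; both kinds of energy are computed on one set of geometries, optimised at B3LYP-D3(BJ)/def2-SVP, with the harmonic frequencies from there; 298.15 K and 1 atm, ideal gas, are the conditions of the free energies.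

The barriers in electronic energy are 27.7 kcal/mol for the pentafluoroethyl member and 25.0 kcal/mol for the trifluoroacetyl member; between the two lies a gap of 2.7 kcal/mol, the trifluoroacetyl member being the lower.

In free energy the barrier is 28.6 kcal/mol for the pentafluoroethyl member and 25.8 kcal/mol for the trifluoroacetyl member; the trifluoroacetyl member's is the lower by 2.8 kcal/mol.

The pentafluoroethyl member's barrier moves by +0.9 kcal/mol from electronic energy to free energy, the trifluoroacetyl member's by +0.8 kcal/mol; with its sign, as the trifluoroacetyl member's barrier less the pentafluoroethyl member's, the gap reads -2.7 kcal/mol and then -2.8 kcal/mol: a move of 0.1 kcal/mol.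

For the 249 pairs counted in this class, which 192 reactions make up, barriers move by 0.7 kcal/mol in the median, gaps by 0.4 kcal/mol, each taken without its sign; in eight of ten pairs the gap moves by 0.7 kcal/mol at most; the order that is called in electronic energy, in 150 pairs, stands in free energy in 139, is turned round in none and is too close to call in 11; this pair is one of those counted.

If a further pair of this class is in question, what the gap is in electronic energy serves as the estimate in free energy, and eight of ten stay within 0.7 kcal/mol of that; a barrier by itself moves by 0.7 kcal/mol in the median, more than a gap (0.4 kcal/mol) but less than twice as far; how true the harmonic treatment is lies outside these numbers.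

This pair's gap moves by 0.1 kcal/mol, within the allowance of 0.7 kcal/mol; the pair's order holds: the trifluoroacetyl member has the lower barrier in electronic energy and in free energy.

How often such an estimate holds was counted on some computed cases of the class; for further cases it may hold less often.

The electronic barriers are better taken from ωB97M-V/def2-TZVP, which on the same geometries gives 34.7 kcal/mol for the pentafluoroethyl member and 33.8 kcal/mol for the trifluoroacetyl member. By those values the two barriers are too close to rank. In free energy, by the same corrections as above, they become 35.6 kcal/mol for the pentafluoroethyl member and 34.6 kcal/mol for the trifluoroacetyl member, so there the two barriers are too close to rank.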